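Start with what sits on the reacting atoms. In `CC(=O)[CH:3]=[N+:4]=[N-:1]` the carbon C3 carries an acetyl group and one hydrogen, and is joined through N4 to the terminal nitrogen N1. In `CC[C:8](C)=[CH2:9]` the carbon C8 carries a methyl and an ethyl group, and C9 is a plain methylene end. The product `CC[C@:8]1(C)[N:1]=[N:4][C@@H:3](C(C)=O)[CH2:9]1` is a five-membered ring. To get there, C3-C9 forms and N1-C8 forms, in the same step. C9-C8 drops to a single bond, and so does C3-N4. The reacting atoms form a ring of five atoms at the saddle point, and the acetyl carbonyl group there is s-trans to the reacting C3-N4 double bond.

Now the estimate from the structures alone. The forecaster reasoned that the acetyl group pulls electron density out of the diazo partner while the two alkyl groups push the alkene the other way, so that the pair should be electronically complementary. It reasoned that this would bring the barrier down relative to an unsubstituted pair. The forecaster expected the approach to C8, which would end up quaternary, to cost something back. For the reaction energy, the forecaster argued that turning two pi bonds into two sigma bonds should release a lot of energy. It thought that the acetyl group's lost conjugation and the quaternary carbon would take some of that away.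

A side note before any numbers, on a treatment of soft vibrations that comes up further down. Each vibration's entropy is placed between the value of a harmonic oscillator and that of a free rotor, closer to the rotor the softer the vibration, and everything apart from the entropy stays harmonic.

Convention for these notes: the level is ωB97M-V/def2-TZVP//B3LYP-D3(BJ)/def2-SVP in the gas phase and the energies are given in electronic energy, unless something else is named; a barrier is counted from the separated molecules. The saddle point comes out with a barrier in electronic energy above the separated molecules at ωB97M-V/def2-TZVP//B3LYP-D3(BJ)/def2-SVP in the gas phase that comes to 20.1 kcal/mol. On the height, the blind forecast of 17.0 kcal/mol for the barrier in electronic energy above the separated molecules at ωB97M-V/def2-TZVP//B3LYP-D3(BJ)/def2-SVP in the gas phase lies 3.1 kcal/mol under the calculated value. The blind forecast of -30.0 kcal/mol for the reaction energy in electronic energy between the separate, relaxed molecules of the two sides at ωB97M-V/def2-TZVP//B3LYP-D3(BJ)/def2-SVP in the gas phase lies 4.5 kcal/mol over the calculated value.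

That same saddle point can be quoted in other kinds of energy, so I go through them in turn. For the vibrational ground level, going from electronic energy to electronic energy with zero-point energy at B3LYP-D3(BJ)/def2-SVP in the gas phase raises the barrier, counted from the separated molecules, by 1.1 kcal/mol. Next, going from electronic energy to enthalpy at B3LYP-D3(BJ)/def2-SVP in the gas phase moves the barrier, counted from the separated molecules, by 0.7 kcal/mol, which counts as about the same. The free energy is the step to watch: going from electronic energy to free energy (harmonic, 1 atm) at B3LYP-D3(BJ)/def2-SVP in the gas phase raises the barrier, counted from the separated molecules, by 13.8 kcal/mol. That leaves a barrier in free energy (harmonic, 1 atm) above the separated molecules at ωB97M-V/def2-TZVP//B3LYP-D3(BJ)/def2-SVP in the gas phase that comes to 33.9 kcal/mol. With the soft vibrations handled as in the side note, the calculation has a barrier in free energy (low modes after Grimme, 1 atm) above the separated molecules at ωB97M-V/def2-TZVP//B3LYP-D3(BJ)/def2-SVP in the gas phase that comes to 34.5 kcal/mol. Changing the standard state as well gives a barrier in free energy (low modes after Grimme, 1 M) above the separated molecules at ωB97M-V/def2-TZVP//B3LYP-D3(BJ)/def2-SVP in the gas phase that comes to 32.6 kcal/mol.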